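`CC(C)C[CH2:6][C:5][O:7]C`

Look at the bonds that have to be made and broken, H6-C5 to be made and H6-C6 to be broken, in the reaction as drawn: `CC(C)C[CH2:6][C:5][O:7]C>>CC(C)C/[CH:6]=[CH:5]\[O:7]C`. The step drawn here, read from left to right, is a 1,2-shift of hydrogen in a singlet carbene.

What is the molecule on the left? Start at C5. As drawn, it has two neighbours and carries no hydrogen: C6 on one side and O7 on the other. That makes C5 the carbene carbon. O7 bears a methyl group, so a methoxy group sits directly on the carbene carbon.

Now go one atom along the chain to C6. What does it carry? It has four neighbours: C5, the hydrogen H6, a second hydrogen with no label, and a methylene group. That methylene group leads on to a carbon bearing two methyl groups, so C6 carries an isobutyl group. The isobutyl group and the methyl group on O7 are drawn alike on both sides of the arrow.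

Where does H6 go? It passes from C6 to C5, the carbon right next to it, and the two carbons it links are already bonded to each other. What is new on the right? C6-C5 rises to a double bond. C5 now bears the former H6 and the methoxy group, and C6 bears its second hydrogen and the isobutyl group. Which way round is the new double bond drawn? The methoxy group and the isobutyl group stand cis across it, and the molecule on the right is a methyl enol ether.

The geometries come from B3LYP-D3(BJ)/def2-SVP; the barriers, electronic energies in the gas phase, count from the reactant at its lowest located minimum. This step's barrier reads 19.2 kcal/mol at B3LYP/def2-SVP and 19.7 kcal/mol at B3LYP-D3(BJ)/def2-SVP, a move by +0.5 kcal/mol. Its class, 117 steps computed alike, has a median of +0.3 kcal/mol for that change, with eight of ten from 0.0 kcal/mol to +1.3 kcal/mol: this step lies inside that span. The class's median move, +0.3 kcal/mol, is small: what counts on a next step of this class computed alike is the allowance: the barrier at B3LYP/def2-SVP with the median added came within 1.0 kcal/mol of the barrier at B3LYP-D3(BJ)/def2-SVP in eight of ten or more of these steps. This step's own sum, 19.5 kcal/mol, misses its barrier at B3LYP-D3(BJ)/def2-SVP by 0.2 kcal/mol: within the allowance; with nothing added the two barriers lie 0.5 kcal/mol apart; this step is one of the 117 steps counted.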